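The ring of atoms in which the bonds change can be picked out of `C=CC[N+:4](=[CH2:9])[O-:8].C[C:7](C(F)(F)F)=[CH2:5]>>C=CC[N:4]1[CH2:9][CH2:5][C@@:7](C)(C(F)(F)F)[O:8]1`: it runs from N4 to C9, on to C5 and C7, then to O8 and back to N4. At the saddle point these reacting atoms form a ring of five atoms, and the shape of that transition state is endo. Endo and exo go by the alkene's methyl group here, and not by its trifluoromethyl group. The step drawn here, read from left to right, is a 1,3-dipolar cycloaddition of a nitrone to an alkene.

What does each molecule bring to that ring? The nitrone `C=CC[N+:4](=[CH2:9])[O-:8]` brings three of the atoms: C9, a methylene end doubly bonded to N4; N4 itself, with a formal positive charge; and O8, singly bonded to N4, with a formal negative charge. The alkene `[CH2:5]=[C:7](C)C(F)(F)F` brings the other two: C5, a methylene end, and C7, doubly bonded to C5.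

Which groups sit on the reacting atoms? N4 bears an allyl group, and the carbon-carbon double bond at the far end of that group is drawn unchanged on both sides of the reaction. C9 and C5 carry hydrogens alone. C7 carries no hydrogen: it bears a methyl group and a trifluoromethyl group.

Which bonds are new? Two bonds form. C9-C5 joins the methylene ends of the two molecules, and O8-C7 joins the oxygen of the nitrone to the carbon of the alkene that bears the two groups.

What becomes of the bonds already there? C9-N4 drops to a single bond, and C5-C7 drops to a single bond. N4-O8 is drawn as a single bond on both sides. The formal charges on N4 and O8 are gone from the drawn product.

What stands at the end of the step? In the product `C=CC[N:4]1[CH2:9][CH2:5][C@@:7](C)(C(F)(F)F)[O:8]1` a new ring has closed through N4, C9, C5, C7 and O8. N4 is now neutral and bonded to C9, to O8 and to the allyl group. C7 is a stereocentre, drawn with one configuration, and is bonded to O8, C5, the methyl group and the trifluoromethyl group.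

Energies are electronic, at B3LYP-D3(BJ)/def2-SVP in the gas phase, counted from the complex of the two partners; how far a bond has come means the share made of its change in Wiberg bond order between the path's two ends. The step has a barrier of 12.3 kcal/mol and a reaction energy of -26.7 kcal/mol. The saddle point has C9-C5 at 2.15 Å (bond order 0.42) and O8-C7 at 2.15 Å (bond order 0.31).

The 415 steps of its class, computed alike, have a median of 39% for how far the two forming bonds have come at the saddle point, and eight of ten lie between 30% and 42%; here it is 37% on the mean: this step lies inside that span. These steps split at their median reaction energy, -20.9 kcal/mol: the more downhill half has its saddle points at a median of 37%, the other half at 41%: in this class the bonds have come less far at the saddle points of the more downhill steps; this step is of the more downhill half. Three classes, computed alike and ordered by their median reaction energies, each with that median and, behind it, the median of how far the bonds have come at its saddle points: a Curtius rearrangement, 165 steps: -47.7 kcal/mol, 35%; this step's class, 415 steps: -20.9 kcal/mol, 39%; an ester pyrolysis (syn elimination of an acid from a carboxylic or carbonic ester), 54 steps: +9.6 kcal/mol, 53%. In this step's class the bonds have come within 9 points of the class's median in eight of ten or more of the steps: so much to allow for on a next step of the class; less far the more downhill that next step is. At the more reliable ωB97M-V/def2-TZVP the median reaction energy for the Curtius rearrangement would be about -56 kcal/mol in place of -47.7 kcal/mol.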